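`O=[C:4]=[CH:6]F.c1csc([CH:3]=[O:5])c1>>O=[C:4]1[C@H:6](F)[C@@H:3](c2cccs2)[O:5]1`

`O=[C:4]=[CH:6]Br.c1csc([CH:3]=[O:5])c1>>O=[C:4]1[C@H:6](Br)[C@@H:3](c2cccs2)[O:5]1`

As drawn, from left to right, either reaction is a [2+2] cycloaddition of a ketene with a carbonyl compound to a beta-lactone.

The single change between the two reactions is the halogen on C6 of the ketene: fluorine in the fluoro member, bromine in the bromo member. In each ketene, C6 carries that halogen and one hydrogen and is double-bonded to C4, and C4 is double-bonded to its own oxygen. The partner is the same in both members: an aldehyde whose carbonyl carbon C3 is double-bonded to O5 and attached to a thiophene ring, at the ring carbon next to sulfur. In both members, two bonds form: C6-C3 and C4-O5. C6-C4 drops to a single bond, and C3-O5 drops to a single bond; each of these atom pairs stays joined. The halogen sits directly on C6, an atom that gains a bond. Each product is a beta-lactone, a four-membered ring with one ring oxygen. That ring runs through C4, C6, C3 and O5. C4 keeps its oxygen outside the ring as a carbonyl group, C6 bears the halogen and hydrogen, and C3 bears the thiophene ring and hydrogen.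

No structure is optimised anew in the solvent model: the geometries are the gas-phase ones; the zero of both barriers is the separated molecules; two barriers that lie 1.0 kcal/mol or less apart count as too close to call; the numbers compared are electronic energies at B3LYP-D3(BJ)/def2-SVP. For the fluoro member the barrier in the gas phase is 3.9 kcal/mol, for the bromo member it is 10.0 kcal/mol: the fluoro member has the lower one, by 6.1 kcal/mol. The fluoro member's barrier stands at 2.8 kcal/mol and the bromo member's at 8.4 kcal/mol in a conductor-like polarizable continuum model of toluene; between the two lies a gap of 5.6 kcal/mol, the fluoro member being the lower. With the change of medium the fluoro member's barrier moves by -1.1 kcal/mol and the bromo member's by -1.6 kcal/mol; the gap between the two, counted as the bromo member's barrier less the fluoro member's, changes from +6.1 kcal/mol to +5.6 kcal/mol, by 0.5 kcal/mol. For the 458 pairs counted in this class, which 356 reactions make up, the median size of a barrier's move is 0.5 kcal/mol, that of a gap's move 0.3 kcal/mol; 0.7 kcal/mol or less holds for eight of ten gaps; the order that is called in the gas phase, in 335 pairs, stands in the conductor-like model of toluene in 318, is turned round in none and is too close to call in 17; the count holds this pair too. Should a further pair of this class come up, carry the gap over from the gas phase to the conductor-like model of toluene unchanged and allow 0.7 kcal/mol, which covers eight cases of ten; against a gap's 0.3 kcal/mol, a barrier's own median move is 0.5 kcal/mol: more, but not twice as much; these numbers are on the change of medium alone, not on how true the continuum model is. The gap of this pair moves by 0.5 kcal/mol, which lies within the 0.7 kcal/mol of eight in ten; and the order stands: the lower barrier is the fluoro member's in the gas phase and in the conductor-like model of toluene.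

How often such an estimate holds was counted on some computed cases of the class; for further cases it may hold less often.

The gas-phase barriers are better taken from ωB97M-V/def2-TZVP, which on the same geometries gives 9.9 kcal/mol for the fluoro member and 17.2 kcal/mol for the bromo member.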